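`COCC1([S@@H+:4][Si-:2](C)C)CC1`

Exam question: in the step drawn below, which bonds change, where on the path does the transition state lie, how high is the barrier, and what is the reaction energy?

Si2-H4 forms and S4-H4 breaks in the reaction `COCC1([S@@H+:4][Si-:2](C)C)CC1>>COCC1([S:4][SiH:2](C)C)CC1`. As drawn, from left to right, this step is a shift of a hydrogen from sulfur to silicon in the Lewis adduct of a silylene with a single thiol molecule, the second half of the insertion into the S-H bond, computed in the gas phase.

The drawn ring has three carbons, and one of them carries a methoxymethyl group. That same ring carbon is bonded to S4. On the left, S4 bears H4 and a formal positive charge, and it is bonded to Si2. Si2 bears two methyl groups and a formal negative charge. On the right, S4 and Si2 carry no formal charge, and the former H4 is bonded to Si2. Si2 then holds two methyl groups, the former H4 and S4, and S4 holds Si2 and the ring carbon. The ring and the methoxymethyl group are drawn alike on both sides, and the one atom that changes its partner is H4. The account below therefore watches H4 and the two bonds Si2-H4 and S4-H4.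

In this answer, energies are given in electronic energy at B3LYP-D3(BJ)/def2-SVP in the gas phase and a barrier is counted from the minimum at the reactant end of the path, unless something else is named; by bond order is meant the Wiberg bond order in the IAO basis. The path has a single stage.

How long are Si2-H4 and S4-H4 at the start of the stretch in which the bonds change, and how high is the energy there? 1% into the stretch of the path in which the bonds change, the electronic energy at B3LYP-D3(BJ)/def2-SVP in the gas phase stands at 7.0 kcal/mol above the minimum at the reactant end of the path; Si2-H4 is 2.42 Å long (bond order 0.05), S4-H4 is 1.36 Å long (0.92).

Where does the transition state lie? The transition state is reached at 66% of the stretch of the path in which the bonds change.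

What is the average progress in bond order of Si2-H4 and S4-H4 at the transition state? At the transition state the two forming and breaking bonds stand, on average, at 56% of their change in bond order; under 40% counts as early and over 60% as late, so it is central; the per cent of the stretch measures something else, the place on the way.

How high is the barrier? The calculation gives a barrier of 9.2 kcal/mol at B3LYP-D3(BJ)/def2-SVP in the gas phase, in electronic energy, above the minimum at the reactant end of the path, beside a barrier of 13.9 kcal/mol at ωB97M-V/def2-TZVP//B3LYP-D3(BJ)/def2-SVP in the gas phase, in electronic energy, above the minimum at the reactant end of the path.

How long are Si2-H4 and S4-H4 at a point beyond the transition state, and what are their bond orders there? 76% into the stretch of the path in which the bonds change, the electronic energy at B3LYP-D3(BJ)/def2-SVP in the gas phase stands at 8.6 kcal/mol above the minimum at the reactant end of the path; Si2-H4 is 1.60 Å long (bond order 0.65), S4-H4 is 1.74 Å long (0.31).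

At 76% of that stretch the path is not yet at its end: the energy there lies 62.6 kcal/mol above the minimum at the product end of the path. The step comes with a -54.0 kcal/mol reaction energy at B3LYP-D3(BJ)/def2-SVP in the gas phase, in electronic energy, between the minima at the two ends of the path.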